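How high is the barrier for this step, and how much does the number depend on the level of theory?

Let us begin with the bonds that have to be made and broken, keeping the labels of `CC(=O)OC[C:7](=[CH2:1])[CH2:9][O:5][C:6](C(F)(F)F)=[NH:4]>>CC(=O)OC[C:7]([CH2:1][NH:4][C:6](C(F)(F)F)=[O:5])=[CH2:9]` in front of us: N4-C1 forms and O5-C9 breaks. Now follow the atoms one at a time. C6 carries the trifluoromethyl group and is bonded to both O5 and N4. O5 is tied to C9, C9 to C7, and C7 is joined by a double bond to C1. In the same step, C6-O5 rises to a double bond and N4-C6 drops to a single bond, while C9-C7 rises to a double bond and C7-C1 drops to a single bond. The ester group on the remaining arm of C7 stays as drawn on both sides. The step drawn here, read from left to right, is a [3,3]-sigmatropic rearrangement of an allylic imidate to an amide (the Overman type).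

At the saddle point the reacting atoms form a ring of six atoms, in the chair shape. That saddle point and the minima on both sides were optimised at B3LYP-D3(BJ)/def2-SVP, in gas phase, and every other level here is a single point on those geometries.

So your question comes in three parts. How high is the saddle point at the level of its own geometry? What do the other levels give on those geometries? And how many kilocalories separate each of them from the level of the geometry?

One convention holds for everything that comes: unless something else is named, barriers are counted from the reactant at its lowest located minimum and given in electronic energy, in the gas phase, at B3LYP-D3(BJ)/def2-SVP. For the level of the geometries, the calculation finds a barrier that comes to 34.0 kcal/mol in electronic energy above the reactant at its lowest located minimum at B3LYP-D3(BJ)/def2-SVP in the gas phase. Now take the other levels, one functional after another and then one basis set after another. Next comes a barrier that comes to 35.5 kcal/mol in electronic energy above the reactant at its lowest located minimum at B3LYP/def2-SVP//B3LYP-D3(BJ)/def2-SVP in the gas phase. The following level brings a barrier that comes to 39.8 kcal/mol in electronic energy above the reactant at its lowest located minimum at ωB97X-D/def2-SVP//B3LYP-D3(BJ)/def2-SVP in the gas phase. A change of basis set gives a barrier that comes to 37.0 kcal/mol in electronic energy above the reactant at its lowest located minimum at ωB97X-D/6-311+G(d,p)//B3LYP-D3(BJ)/def2-SVP in the gas phase. Another basis set yields a barrier that comes to 37.7 kcal/mol in electronic energy above the reactant at its lowest located minimum at ωB97X-D/def2-TZVP//B3LYP-D3(BJ)/def2-SVP in the gas phase.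

The same levels also speak about the other end of the path, the amide. For the level of the geometries there is a reaction energy that comes to -19.4 kcal/mol in electronic energy between the reactant and the product, each at its lowest located minimum at B3LYP-D3(BJ)/def2-SVP in the gas phase. In the same order of levels, next stands a reaction energy that comes to -18.7 kcal/mol in electronic energy between the reactant and the product, each at its lowest located minimum at B3LYP/def2-SVP//B3LYP-D3(BJ)/def2-SVP in the gas phase. Then comes a reaction energy that comes to -20.6 kcal/mol in electronic energy between the reactant and the product, each at its lowest located minimum at ωB97X-D/def2-SVP//B3LYP-D3(BJ)/def2-SVP in the gas phase. The following entry is a reaction energy that comes to -19.8 kcal/mol in electronic energy between the reactant and the product, each at its lowest located minimum at ωB97X-D/6-311+G(d,p)//B3LYP-D3(BJ)/def2-SVP in the gas phase. The calculation closes this series with a reaction energy that comes to -18.7 kcal/mol in electronic energy between the reactant and the product, each at its lowest located minimum at ωB97X-D/def2-TZVP//B3LYP-D3(BJ)/def2-SVP in the gas phase.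

That leaves your third part, taken in the same order. At B3LYP-D3(BJ)/def2-SVP, in electronic energy, the D3(BJ) dispersion term lowers the barrier, counted from the reactant at its lowest located minimum, by 1.5 kcal/mol. For the remaining levels, each is set beside the level of the geometries. Going from B3LYP-D3(BJ)/def2-SVP to ωB97X-D/def2-SVP//B3LYP-D3(BJ)/def2-SVP, in electronic energy in the gas phase, raises the barrier, counted from the reactant at its lowest located minimum, by 5.8 kcal/mol. Then, going from B3LYP-D3(BJ)/def2-SVP to ωB97X-D/6-311+G(d,p)//B3LYP-D3(BJ)/def2-SVP, in electronic energy in the gas phase, raises the barrier, counted from the reactant at its lowest located minimum, by 3.0 kcal/mol. Finally, going from B3LYP-D3(BJ)/def2-SVP to ωB97X-D/def2-TZVP//B3LYP-D3(BJ)/def2-SVP, in electronic energy in the gas phase, raises the barrier, counted from the reactant at its lowest located minimum, by 3.7 kcal/mol.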